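`COc1ccc([C:5]#[N+:7][O-:9])cc1.C[C:8]1=[CH:6]C1>>COc1ccc([C:5]2=[N:7][O:9][C@@:8]3(C)C[C@@H:6]23)cc1`

`[CH:5]#[N+:7][O-:9].C[C:8]1=[CH:6]C1>>C[C@:8]12C[C@H:6]1[CH:5]=[N:7][O:9]2`

Taken from left to right as drawn, the one reaction is a 1,3-dipolar cycloaddition of a nitrile oxide to an alkene and so is the other.

The single change between the two structures stands on C5: the 4-methoxyphenyl member carries a 4-methoxyphenyl group there, bonded through a ring carbon whose para position holds the methoxy group, and the hydrogen member carries a hydrogen atom. On the left-hand side of each reaction stand two separate molecules. One is the nitrile oxide, a chain of C5, N7 and O9 with a triple bond between C5 and N7, a formal positive charge on N7 and a formal negative charge on O9. The other, identical in both members, is a cyclopropene: C6 and C8 are joined by the ring double bond, C8 bears a methyl group and C6 a hydrogen atom, and a methylene carbon closes the three-membered ring. On the right-hand side of each reaction stands one molecule. Two bonds are new, C5-C6 and O9-C8. C5-N7 drops to a double bond, C6-C8 drops to a single bond, and the formal charges are gone. C5, N7, O9, C8 and C6 form a five-membered ring, which shares C6-C8 with the three-membered ring. The changed group sits directly on C5, an atom whose bonds change, on each side: at the end of the chain on the left, on a member of the five-membered ring on the right.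

Gas phase and electronic energy are common to the four reaction energies; one definition serves both members: right-hand side less left-hand side, taken between the separate, relaxed molecules of the two sides; a difference of 1.0 kcal/mol or less is too close to call; above that, the lower reaction energy is the more negative or less positive one; reactants and products keep the structures optimised at B3LYP-D3(BJ)/def2-SVP, at whichever level their energy is computed. The 4-methoxyphenyl member's reaction energy at B3LYP/def2-SVP amounts to -61.3 kcal/mol, the hydrogen member's to -63.2 kcal/mol: the hydrogen member is lower in reaction energy by 1.9 kcal/mol. The 4-methoxyphenyl member has a reaction energy of -68.0 kcal/mol at B3LYP-D3(BJ)/def2-SVP, the hydrogen member one of -67.8 kcal/mol, 0.2 kcal/mol from each other: no lower member is named. Subtracting the 4-methoxyphenyl member's reaction energy from the hydrogen member's gives the energy of a formal exchange: the hydrogen member's reaction forwards, the 4-methoxyphenyl member's backwards. As the level changes, the 4-methoxyphenyl member's reaction energy shifts by -6.7 kcal/mol, the hydrogen member's by -4.6 kcal/mol; the difference reads -1.9 kcal/mol at B3LYP/def2-SVP and +0.2 kcal/mol at B3LYP-D3(BJ)/def2-SVP and so changes by 2.1 kcal/mol. For this class the count runs over 865 pairs, which draw on 961 reactions: signs aside, the median is 7.4 kcal/mol for a reaction energy's shift and 0.6 kcal/mol for a difference's change, and 1.3 kcal/mol bounds the change in eight pairs out of ten; for the 597 pairs that can be ranked at B3LYP/def2-SVP, the ranking at B3LYP-D3(BJ)/def2-SVP is the same in 528, reversed in 8 and too close to call in 61; that count includes this pair. If the pair is a new one of this class, no correction is applied: the difference at B3LYP/def2-SVP is taken over at B3LYP-D3(BJ)/def2-SVP, and eight times out of ten that misses by 1.3 kcal/mol or less; the ranking is kept in 528 of 597 ranked pairs; single reaction energies are shifted at least twice as much, 7.4 kcal/mol against 0.6 kcal/mol in the median; the 1.3 kcal/mol reflects how the differences scatter, not how accurate either level is. Held against that rule, this pair's difference changes by 2.1 kcal/mol, outside the rule's 1.3 kcal/mol; the hydrogen member lies lower at B3LYP/def2-SVP, while at B3LYP-D3(BJ)/def2-SVP no lower member can be named.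

How often such an estimate holds was counted on some computed cases of the class; for further cases it may hold less often.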